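Here is the drawing: `COc1ccc(-c2nc(C)sc2C(=O)NC(C)(C)[C:5]#[CH:8])cc1OC.Fc1ccc(C[N:6]=[N+:4]=[N-:3])cc1>>COc1ccc(-c2nc(C)sc2C(=O)NC(C)(C)[c:5]2[cH:8][n:3][n:4][n:6]2Cc2ccc(F)cc2)cc1OC`. On the left, the substrate carries a terminal alkyne, with C5 triple-bonded to C8. C5 is bonded to a carbon that bears two methyl groups and the amide nitrogen, and C8 bears only a hydrogen. The fluorobenzyl azide carries its three-nitrogen chain on a benzyl carbon: N6 is bonded to that carbon, then comes N4, then the terminal N3. On the right the product holds a new five-membered ring. C8-N3 forms and C5-N6 forms, so the ring closes with the benzyl group on N6 and the substituted carbon on the neighbouring C5.

This is a cycloaddition of an azide to a terminal alkyne that gives the 1,5-triazole.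

The forecaster was given the structures, the changing bonds, the method and the questions, and no number. The forecaster reasoned that the alkyne and the azide would both have to bend substantially before much bonding was gained. It reasoned that the quaternary centre next to C5 would press against the benzyl methylene on N6. The forecaster argued that this pressure would raise the barrier. The forecaster expected some attraction between the two partners to be lost at the transition state. That loss should add a little more to the barrier. The forecaster assumed that the alkyne would get no help from conjugation. The forecaster thought that the unencumbered C8 could approach N3 closely. It reasoned that the substituent on C5 and the benzyl group would keep C5 and N6 apart. The forecaster concluded that C8-N3 would be the shorter forming bond and that C5-N6 would be the longer one.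

Energies and structures are those of OrbMol v2, which is a neural network potential. The potential imitates ωB97M-V/def2-TZVPD. A small network trained on similar steps at the potential's target DFT level corrected geometries and energies alike. Numbers mean gas-phase electronic energy, measured from the complex of both partners.

How high is the climb? This step faces an activation barrier of 22.2 kcal/mol. The blind forecast of 25.0 kcal/mol for the barrier was 2.8 kcal/mol too high. For the overall change, the calculation shows an energy of reaction of -71.2 kcal/mol from the first minimum to the last. The start is one located arrangement of the partners, in one conformer, which need not be the lowest.

The charges and the Wiberg bond orders were taken from GFN2-xTB. Turning to the two new bonds, the calculation finds a C8-N3 bond order of 0.31 at the saddle point and a C5-N6 bond order of 0.21. The alkyne carbons show a C8-C5 bond order of 2.58. The azide chain has an N6-N4 bond order of 1.47 and an N4-N3 bond order of 2.03.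

How far apart are the reacting atoms? For scale, the product has C8-N3 measuring 1.35 Å in the path's last minimum and C5-N6 measuring 1.36 Å at the path's end. The optimised structure shows C8-N3 measuring 2.06 Å in the transition state. The guess of 2.05 Å for C8-N3 lay 0.01 Å too short. The other new bond shows C5-N6 of length 2.25 Å at the transition state. The forecast of 2.27 Å for C5-N6 was 0.02 Å too long.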